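Begin at the reactant end of the path, before any bond has started to change, with two separate molecules in front of you, and read the step as drawn: `CC(=O)[C:9]#[N+:5][O-:2].CC(C)N(C)[C:4]#[N:3]>>CC(=O)[c:9]1[n:5][o:2][c:4](N(C)C(C)C)[n:3]1`. As drawn, from left to right, this step is a 1,3-dipolar cycloaddition of a nitrile oxide to a nitrile.

Take the nitrile oxide first: `CC(=O)[C:9]#[N+:5][O-:2]`. What do you find in it? You find a chain of three atoms, C9, N5 and O2. C9 is joined to N5 by a triple bond, and N5 is joined to O2 by a single bond. N5 carries the formal positive charge and O2 the formal negative one. And what sits on C9? An acetyl group: its carbonyl carbon is bonded straight to C9, and a methyl group stands on the far side of that carbonyl carbon. N5 and O2 bear no further group.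

Now the nitrile: `CC(C)N(C)[C:4]#[N:3]`. Here C4 is joined to N3 by a triple bond. N3 is the end of the molecule and bears nothing further. What sits on C4? An amino nitrogen, which in turn holds a methyl group and an isopropyl group and has no hydrogen on it.

Which bonds have to change? Two new bonds form. C9-N3 forms between the carbon of the chain and the nitrogen of the nitrile. O2-C4 forms between the oxygen of the chain and the carbon of the nitrile. Does anything break? As drawn, nothing does. C9-N5 and N3-C4 are triple bonds in the reactants, and in the product each of them is a bond of a ring. N5-O2 stays in place between its two atoms.

Where do you end up? At `CC(=O)[c:9]1[n:5][o:2][c:4](N(C)C(C)C)[n:3]1`, one molecule with a five-membered ring. Walk round that ring and you pass C9, N5, O2, C4 and N3, and then you are back at C9. The acetyl group is still on C9 and the amino group with its methyl and isopropyl groups is still on C4, while N5, O2 and N3 carry no substituent.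

How far along the way from the two partners to this ring does the saddle point lie? Keep your eye on C9-N3 and O2-C4 as you walk the path.

At B3LYP-D3(BJ)/def2-SVP in the gas phase: electronic energies, counted from the complex of the two partners; a bond's progress is the share made of its change in Wiberg bond order between the path's two ends. 16.6 kcal/mol up to the saddle point, -50.6 kcal/mol from end to end of the path. The saddle point has C9-N3 at 1.99 Å (bond order 0.33) and O2-C4 at 2.49 Å (bond order 0.14). 20%: so far, on the mean, the two forming bonds have come at the saddle point; over 59 steps of the class, computed alike, the median is 21%, and the middle eight tenths run from 19% to 23%: this step lies at the lower edge of that span, within a point of its end. Cut in two at their median reaction energy, -52.5 kcal/mol, these steps part so: the more downhill half has its saddle points at a median of 20%, the other half at 22%: in this class the bonds have come less far at the saddle points of the more downhill steps; this step is of the less downhill half. The 154 classes computed alike, cut in three by their median reaction energies: in the most downhill third (-108.0 kcal/mol to -35.0 kcal/mol) the classes' saddle points lie at a median of 26%, in the middle third at 39%, in the third at the uphill end (-10.0 kcal/mol to +38.3 kcal/mol) at 51%; this step's class, at -52.5 kcal/mol, is of the first third; for related steps textbooks know this direction, the more downhill the earlier the saddle point, as the Hammond postulate. Within 2 points of the median of this step's class: there lie eight of ten or more of its steps, and so much a next step of the class has to allow for; less far the more downhill that next step is.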